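I start with what is drawn. Here is the first reactant: `CCC[CH2:9][C:6](=[O:3])[N-:2][N+:8](C)(C)C`. C9 is a methylene carbon, and it carries a propyl group. C9 is bonded to C6, the carbonyl carbon. C6 also holds O3 and N2. N2 bears the negative charge. N8 bears the positive charge and three methyl groups. Now the second reactant: `COC(=O)C[CH2:9][C:6](=[O:3])[N-:2][N+:8](C)(C)C`. I compare the two, atom by atom. One thing differs: C9 now carries a (methoxycarbonyl)methyl group. Its ester group stands one methylene away from C9.

Next, the reaction as drawn: `CCC[CH2:9][C:6](=[O:3])[N-:2][N+:8](C)(C)C>>CCC[CH2:9][N:2]=[C:6]=[O:3].C[N:8](C)C`. I count three bonds. C9-N2 forms. C9-C6 breaks. N2-N8 breaks. C6-N2 rises to a double bond. N8 leaves with its methyl groups. So the group that was swapped sits right on a reacting atom: C9 gains one bond and loses another.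

That leaves me with open questions. What does the swap do to the barrier? How do the bonds stand at each transition state? Where does each reaction end?

I need energies now. Energies are given in electronic energy at ωB97M-V/def2-TZVP//B3LYP-D3(BJ)/def2-SVP in the gas phase and a barrier is counted from the reactant at its lowest located minimum, unless something else is named. In the calculation, from the propyl member to the (methoxycarbonyl)methyl member the barrier in electronic energy above the reactant at its lowest located minimum at ωB97M-V/def2-TZVP//B3LYP-D3(BJ)/def2-SVP in the gas phase goes up by 3.1 kcal/mol, from 37.2 kcal/mol to 40.3 kcal/mol.

On to the transition states. The bond orders are of Wiberg's kind, in the IAO basis, at B3LYP-D3(BJ)/def2-SVP. I begin at C9, where the swap was made. I hold each of its two bonds against N2-N8. I take C9-N2 now. At the transition state of the propyl member, N2-N8 is further along than C9-N2, and at the transition state of the (methoxycarbonyl)methyl member, N2-N8 is further along than C9-N2. Then I take C9-C6. At the transition state of the propyl member, C9-C6 is less advanced than N2-N8, and at the transition state of the (methoxycarbonyl)methyl member, C9-C6 is less advanced than N2-N8.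

How far has each bond come, member against member, and how evenly do they change? In the calculation, the two members are about the same in the mean share of their change in bond order that the three forming and breaking bonds have made, the share of its change in bond order that C9-N2 has made, the share of its change in bond order that C9-C6 has made, the share of its change in bond order that N2-N8 has made and the synchronicity, all at the transition state. Where on the path does the saddle point sit? I find that the transition state is central in both members.

Now the end of the step. I set the two products side by side with their reactants. The reaction energy in electronic energy between the separate, relaxed molecules of the two sides at ωB97M-V/def2-TZVP//B3LYP-D3(BJ)/def2-SVP in the gas phase for the (methoxycarbonyl)methyl member, -12.8 kcal/mol, is higher than that for the propyl member, -14.6 kcal/mol.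

I turn to the barriers once again, at the level used for the geometries. There, the barrier in electronic energy above the reactant at its lowest located minimum at B3LYP-D3(BJ)/def2-SVP in the gas phase for the (methoxycarbonyl)methyl member, 36.0 kcal/mol, is higher than that for the propyl member, 33.3 kcal/mol.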